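In the reactant `C[C:1]#[C:7][C:2](N)=[O:9]` a methyl group sits on C1, which is joined by a triple bond to C7. C7 in turn is bonded to C2, the carbon that carries both the amino group and the oxygen O9. In the product `C[C:1](=[O:9])[C:7]#[C:2]N` the oxygen stands on the methyl-bearing carbon, and the triple bond as drawn lies between C7 and the amino-bearing carbon. Read as bonds, C1-O9 forms and C2-O9 breaks. The reacting atoms C1, C7, C2 and O9 close a ring of four atoms at the transition state.

From the structures alone, the forecaster reasoned that the reactant draws stability from the nitrogen lone pair next to the carbonyl group and that the product lacks this support. The product should therefore lie above the reactant, and the transition state was expected to be late. The forecaster pictured the oxygen bridging the two carbon atoms in a narrow four-membered arrangement. It reasoned that such a shift has no well-matched orbital pathway and would distort both the triple bond and the carbonyl group, so the barrier should be very high. On the sequence, the forecaster argued that cleavage of the amide carbon-oxygen bond is the costly event and would be postponed until the new bond offers compensation. The bond from oxygen to the methyl-bearing carbon was thus expected to change before the old one. The forecaster concluded that the path would run in two stages through one transition state.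

Two conventions are needed for what comes next: barriers are counted from the minimum at the reactant end of the path; unless something else is named they are given in electronic energy, in the gas phase, at B3LYP-D3(BJ)/def2-SVP, and bond orders are Wiberg bond orders in the IAO basis.

The middle of the path is the place to inspect the four-membered ring, with the oxygen held between its old and its new carbon partner. There, 50% into the stretch of the path in which the bonds change, the electronic energy at B3LYP-D3(BJ)/def2-SVP in the gas phase stands at 72.9 kcal/mol above the minimum at the reactant end of the path; C1-O9 is 1.49 Å long (bond order 0.81), C2-O9 is 1.40 Å long (0.99). The quantity of interest beyond this point is the top of the energy profile. The optimised saddle point corresponds to a barrier of 82.0 kcal/mol in electronic energy above the minimum at the reactant end of the path at B3LYP-D3(BJ)/def2-SVP in the gas phase. A single-point evaluation on the same geometry yields a barrier of 77.3 kcal/mol in electronic energy above the minimum at the reactant end of the path at ωB97M-V/def2-TZVP//B3LYP-D3(BJ)/def2-SVP in the gas phase. Regarding the height, the blind forecast of 62.0 kcal/mol for the barrier in electronic energy above the minimum at the reactant end of the path at B3LYP-D3(BJ)/def2-SVP in the gas phase lies 20.0 kcal/mol under the calculated value.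

The location of that maximum along the path is a separate matter: the blind forecast that the transition state would be late holds: judged by how far the bond changes have come, the transition state is late.

What remains is the product end of the path, where the oxygen and its two carbon neighbours are to be inspected once more. In the calculation, 98% into the stretch of the path in which the bonds change, the electronic energy at B3LYP-D3(BJ)/def2-SVP in the gas phase stands at 67.9 kcal/mol above the minimum at the reactant end of the path; C1-O9 is 1.25 Å long (bond order 1.65), C2-O9 is 2.05 Å long (0.15).

For the overall form of the profile, the blind forecast that the path would run in two stages holds: the path runs in two stages through a single transition state, with no minimum between them. The forecast that C1-O9 would change before C2-O9 along the path stays open: the calculation does not settle it.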